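`CC(C)CC[C:8][O:3]C.C[SiH3:6]`

Two bonds have to be made, C8-Si6 and C8-H6, and one has to be broken, Si6-H6, in the reaction `CC(C)CC[C:8][O:3]C.C[SiH3:6]>>CC(C)CC[C@H:8]([O:3]C)[SiH2:6]C`. As drawn, from left to right, this step is an insertion of a singlet carbene into the Si-H bond of a hydrosilane. The carbene is `C[O:3][C:8]CCC(C)C`: its divalent carbon C8 bears a methoxy group, attached through O3, and a branched alkyl chain, in which two methylene groups separate C8 from a branching carbon with two methyl groups. The hydrosilane is methylsilane, `C[SiH3:6]`, whose silicon atom Si6 carries one methyl group and three hydrogen atoms, H6 among them. Two molecules stand on the left of the arrow, and one stands on the right: `C[O:3][C@@H:8](CCC(C)C)[SiH2:6]C`. Neither side carries a formal charge. Both new bonds end at the same atom, C8, which has two substituents in the carbene and four in the product. H6 is bonded to Si6 in methylsilane and is the hydrogen atom on C8 in the product. Si6 bears two hydrogen atoms in the product, and its methyl group is the one it has in methylsilane. The four substituents on C8 in the product are all different, and the product is drawn with a defined configuration at that carbon. The carbene has no stereocentre as drawn. Throughout this class two molecules become one; a reaction energy here is the product side's energy less the reactant side's, taken between the separate, relaxed molecules of the two sides; geometries, harmonic frequencies and energies are all computed at B3LYP-D3(BJ)/def2-SVP in the gas phase. A correction of +4.9 kcal/mol leads from this step's reaction energy of -66.5 kcal/mol in electronic energy to -61.6 kcal/mol with zero-point energy. Every vibration keeps some energy even at absolute zero, its zero-point energy; one molecule made from two has more vibrations than the two had together. Over 22,029 computed steps of every class in which two molecules become one (up to 28 non-hydrogen atoms), the median correction is +4.5 kcal/mol, four in five from +3.4 kcal/mol to +5.6 kcal/mol; for a step whose class is not counted, that gives: electronic reaction energy plus 4.5 kcal/mol, margin 1.1 kcal/mol. That margin comes from the classes counted, most of them cycloadditions, and holds less often outside them. In this one class 39 steps are counted: median correction +5.0 kcal/mol, four fifths of them between +4.4 kcal/mol and +5.6 kcal/mol; this step lies inside that range. For a further step of the class: add 5.0 kcal/mol to its electronic reaction energy to obtain the one with zero-point energy; margin 0.6 kcal/mol, that range's farthest reach from its median; both margins are on the correction between the two kinds of energy, neither on the level's own error. On this step the coarser rule gives -62.0 kcal/mol against -61.6 kcal/mol computed: 0.4 kcal/mol apart, inside the coarser rule's margin of 1.1 kcal/mol. By the class's median, -66.5 kcal/mol plus 5.0 kcal/mol, the estimate for this step is -61.5 kcal/mol: a gap of 0.1 kcal/mol to the computed -61.6 kcal/mol, inside the class's margin of 0.6 kcal/mol; the nearer estimate is the class's.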